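`CC[CH:8]=[N+:4]=[N-:1].C[C:3](C)=[N:2]C(F)(F)F`

Start with the ring of five reacting atoms at the transition state: C8, N4, N1, N2 and C3. Here is the step that builds it: `CC[CH:8]=[N+:4]=[N-:1].C[C:3](C)=[N:2]C(F)(F)F>>CC[C@@H:8]1[N:4]=[N:1][N:2](C(F)(F)F)[C:3]1(C)C`. The step drawn here, read from left to right, is a 1,3-dipolar cycloaddition of a diazo compound to an imine.

What can you read off the drawing? C8 carries an ethyl group, and N4 and N1 run on from it as the diazo unit. C3 carries two methyl groups, and N2 carries the trifluoromethyl group. C8-C3 forms and N1-N2 forms, and these two new bonds close the ring. C8-N4 drops to a single bond, and so does C3-N2.

Now, how high is the barrier of this step? Which kind of energy do you mean when you ask, and where do you start counting? Take a common footing for the moment: energies are given in electronic energy at ωB97M-V/def2-TZVP//B3LYP-D3(BJ)/def2-SVP in the gas phase and a barrier is counted from the separated molecules, unless something else is named. On that footing the calculation gives a barrier that comes to 12.0 kcal/mol above the separated molecules, in electronic energy at ωB97M-V/def2-TZVP//B3LYP-D3(BJ)/def2-SVP in the gas phase.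

What happens as you move through the kinds of energy? Next in line stands a barrier that comes to 13.9 kcal/mol above the separated molecules, in electronic energy with zero-point energy at ωB97M-V/def2-TZVP//B3LYP-D3(BJ)/def2-SVP in the gas phase. After that comes a barrier that comes to 12.8 kcal/mol above the separated molecules, in enthalpy at ωB97M-V/def2-TZVP//B3LYP-D3(BJ)/def2-SVP in the gas phase. Go on to free energy and you meet a barrier that comes to 28.6 kcal/mol above the separated molecules, in free energy (harmonic, 1 atm) at ωB97M-V/def2-TZVP//B3LYP-D3(BJ)/def2-SVP in the gas phase. Treat the low modes differently and you have a barrier that comes to 28.4 kcal/mol above the separated molecules, in free energy (low modes after Grimme, 1 atm) at ωB97M-V/def2-TZVP//B3LYP-D3(BJ)/def2-SVP in the gas phase. The standard state is the agreed pressure or concentration at which each molecule is counted when a free energy is stated. Change that standard state and you arrive at a barrier that comes to 26.5 kcal/mol above the separated molecules, in free energy (low modes after Grimme, 1 M) at ωB97M-V/def2-TZVP//B3LYP-D3(BJ)/def2-SVP in the gas phase.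

And the zero of the count? The two partners also form a complex, and from that minimum the saddle point shows a barrier that comes to 15.9 kcal/mol above the complex of the two partners, in electronic energy at ωB97M-V/def2-TZVP//B3LYP-D3(BJ)/def2-SVP in the gas phase. That zero also carries a barrier that comes to 19.3 kcal/mol above the complex of the two partners, in free energy (low modes after Grimme, 1 M) at ωB97M-V/def2-TZVP//B3LYP-D3(BJ)/def2-SVP in the gas phase. How far apart do the two zeros lie? Counted from the complex of the two partners the barrier in electronic energy at B3LYP-D3(BJ)/def2-SVP in the gas phase is 5.7 kcal/mol higher than counted from the separated molecules. The depth of the complex is no sharp number here: in a double-zeta basis close partners borrow each other's basis functions, and that lowers both the complex and the transition state by a few kcal/mol against the separated molecules.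

Where does the step lead? The path has a reaction energy of -17.8 kcal/mol between the minima at the two ends of the path, in electronic energy at B3LYP-D3(BJ)/def2-SVP in the gas phase. The path also has a reaction energy of -22.2 kcal/mol between the minima at the two ends of the path, in electronic energy at ωB97M-V/def2-TZVP//B3LYP-D3(BJ)/def2-SVP in the gas phase.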